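`COc1ccc(-c2cccc[n:6]2)cc1.[CH2:9]1[O:1][O:5]1`

Let us look at what is drawn. We have a pyridine whose ring nitrogen, N6, carries nothing beyond its two ring bonds. The ring carbon next to N6 bears a phenyl ring, and that phenyl ring has a methoxy group para to the bond between the rings. The partner is a three-membered ring of one carbon and two oxygens. Its carbon, C9, is a methylene bonded to O1 and O5. On the board we write `COc1ccc(-c2cccc[n:6]2)cc1.[CH2:9]1[O:1][O:5]1>>COc1ccc(-c2cccc[n+:6]2[O-:1])cc1.[CH2:9]=[O:5]`. As drawn, from left to right, this step is an oxidation of a pyridine at nitrogen to its N-oxide by a dioxirane. N6-O1 forms, while O1-O5 and O1-C9 break in the same step, and O5-C9 rises to a double bond.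

What should we expect from the structures alone? The forecaster reasoned that the methoxy group should make N6 a better nucleophile. The aryl group next to N6 should make the approach of the oxidant harder. The forecaster judged that these two effects would balance, and that the weak oxygen-oxygen bond would ease the climb. The forecaster reasoned that opening the ring and forming the carbonyl double bond would release energy.

Now we turn to the calculation, and first to its convention: unless something else is named, barriers are counted from the separated molecules and given in electronic energy, in the gas phase, at ωB97M-V/def2-TZVP//B3LYP-D3(BJ)/def2-SVP. For this saddle point the calculation finds a 19.0 kcal/mol barrier in electronic energy above the separated molecules at ωB97M-V/def2-TZVP//B3LYP-D3(BJ)/def2-SVP in the gas phase. The blind forecast of 10.0 kcal/mol for the barrier in electronic energy above the separated molecules at ωB97M-V/def2-TZVP//B3LYP-D3(BJ)/def2-SVP in the gas phase was 9.0 kcal/mol too low.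

Let us keep the saddle point and walk through the kinds of energy. Next along the way comes a 19.3 kcal/mol barrier in electronic energy with zero-point energy above the separated molecules at ωB97M-V/def2-TZVP//B3LYP-D3(BJ)/def2-SVP in the gas phase. Then we write a 19.1 kcal/mol barrier in enthalpy above the separated molecules at ωB97M-V/def2-TZVP//B3LYP-D3(BJ)/def2-SVP in the gas phase. Our next entry is a 30.8 kcal/mol barrier in free energy (harmonic, 1 atm) above the separated molecules at ωB97M-V/def2-TZVP//B3LYP-D3(BJ)/def2-SVP in the gas phase.

The treatment after Grimme places the entropy of each vibration between that of a harmonic oscillator and that of a free rotor, nearer the rotor the softer the vibration, while zero-point energy and enthalpy stay harmonic. With that treatment we arrive at a 31.3 kcal/mol barrier in free energy (low modes after Grimme, 1 atm) above the separated molecules at ωB97M-V/def2-TZVP//B3LYP-D3(BJ)/def2-SVP in the gas phase. Changing the standard state gives a 29.0 kcal/mol barrier in free energy (harmonic, 1 M) above the separated molecules at ωB97M-V/def2-TZVP//B3LYP-D3(BJ)/def2-SVP in the gas phase. Applying both changes gives a 29.4 kcal/mol barrier in free energy (low modes after Grimme, 1 M) above the separated molecules at ωB97M-V/def2-TZVP//B3LYP-D3(BJ)/def2-SVP in the gas phase.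

Now we keep the geometries and change the method. Level after level on the same structures (the saddle point and the minima on both sides, from B3LYP-D3(BJ)/def2-SVP), the barrier in electronic energy above the separated molecules in the gas phase reads 7.5 kcal/mol at B3LYP-D3(BJ)/def2-SVP, 12.1 kcal/mol at B3LYP/6-31G(d), 8.4 kcal/mol at B3LYP-D3(BJ)/def2-TZVP, 13.9 kcal/mol at ωB97X-D/6-311+G(d,p) and 19.0 kcal/mol at ωB97M-V/def2-TZVP. We can also take the methods one at a time. With B3LYP-D3(BJ)/def2-SVP as the reference, B3LYP/6-31G(d)//B3LYP-D3(BJ)/def2-SVP gives a barrier, counted from the separated molecules, that is 4.6 kcal/mol higher, in electronic energy in the gas phase. With B3LYP-D3(BJ)/def2-SVP as the reference, B3LYP-D3(BJ)/def2-TZVP//B3LYP-D3(BJ)/def2-SVP moves the barrier, counted from the separated molecules, by no more than 0.9 kcal/mol, in electronic energy in the gas phase: the two values count as about the same. With B3LYP-D3(BJ)/def2-SVP as the reference, ωB97X-D/6-311+G(d,p)//B3LYP-D3(BJ)/def2-SVP gives a barrier, counted from the separated molecules, that is 6.4 kcal/mol higher, in electronic energy in the gas phase.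

Our last change is the medium around the saddle point. At B3LYP-D3(BJ)/def2-SVP, in electronic energy, a conductor-like polarizable continuum model of toluene in place of the gas phase lowers the barrier, counted from the separated molecules, by 3.4 kcal/mol, and at B3LYP-D3(BJ)/def2-SVP, in electronic energy, the SMD (solvation model based on density) continuum model of toluene in place of the gas phase lowers the barrier, counted from the separated molecules, by 2.1 kcal/mol. At B3LYP-D3(BJ)/def2-SVP, in electronic energy, a conductor-like polarizable continuum model of acetonitrile in place of the gas phase lowers the barrier, counted from the separated molecules, by 6.7 kcal/mol, and at B3LYP-D3(BJ)/def2-SVP, in electronic energy, the SMD (solvation model based on density) continuum model of acetonitrile in place of the gas phase lowers the barrier, counted from the separated molecules, by 4.0 kcal/mol.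

Where does the step lead? The path ends with a reaction energy of -27.0 kcal/mol in electronic energy between the minima at the two ends of the path at ωB97M-V/def2-TZVP//B3LYP-D3(BJ)/def2-SVP in the gas phase. The geometry's own method has a reaction energy of -33.4 kcal/mol in electronic energy between the minima at the two ends of the path at B3LYP-D3(BJ)/def2-SVP in the gas phase. We also write down a reaction energy of -25.7 kcal/mol in electronic energy between the separate, relaxed molecules of the two sides at ωB97M-V/def2-TZVP//B3LYP-D3(BJ)/def2-SVP in the gas phase. The blind forecast of -70.0 kcal/mol for the reaction energy in electronic energy between the separate, relaxed molecules of the two sides at ωB97M-V/def2-TZVP//B3LYP-D3(BJ)/def2-SVP in the gas phase was 44.3 kcal/mol too low.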